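The step as drawn: `CC[C:1]#[N+:4][N-:3]C.FC(F)(F)[C:6]#[N:5]>>CC[c:1]1[n:4][n:3](C)[c:6](C(F)(F)F)[n:5]1`. As drawn, from left to right, this step is a 1,3-dipolar cycloaddition of a nitrile imine to a cyano group.

Which groups sit at the reacting atoms? In the nitrile imine `CC[C:1]#[N+:4][N-:3]C`, an ethyl group stands on C1 and a methyl group on N3, the two ends of the chain C1, N4, N3; N4 between them bears the formal positive charge and N3 the formal negative charge. In trifluoroacetonitrile, `FC(F)(F)[C:6]#[N:5]`, a trifluoromethyl group stands on C6, and N5 at the other end of the cyano group carries no substituent.

Which bonds are new on the product side? Two bonds form between the molecules: C1-N5, carbon to nitrogen, and N3-C6, nitrogen to carbon.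

What is gone from the reactant side? No connection between two atoms is lost outright. C1-N4 and N5-C6 are drawn as triple bonds on the left and as ring bonds on the right. The formal charges on N4 and N3 are gone as well.

What stands on the product side? The product `CC[c:1]1[n:4][n:3](C)[c:6](C(F)(F)F)[n:5]1` is one uncharged molecule, a five-membered ring of two carbons and three nitrogens. Read round the ring, the atoms run C1, N4, N3, C6, N5, and back to C1.

Each reaction energy is the difference between the separate, relaxed molecules of the two sides: what the product side has, less what the reactant side has; the class is one in which two molecules become one; geometries, harmonic frequencies and energies are all computed at B3LYP-D3(BJ)/def2-SVP in the gas phase. For this step the calculation gives a reaction energy of -94.5 kcal/mol in electronic energy and of -89.1 kcal/mol with zero-point energy: its correction is +5.4 kcal/mol. Every vibration keeps some energy even at absolute zero, its zero-point energy; one molecule made from two has more vibrations than the two had together. Leaving the class aside and counting all 22,029 computed steps in which two molecules become one, none larger than 28 non-hydrogen atoms, the corrections have their median at +4.5 kcal/mol; +3.4 kcal/mol to +5.6 kcal/mol holds four in five; a step of an unknown class can go by this: add 4.5 kcal/mol to its electronic reaction energy, give or take 1.1 kcal/mol. That count is mostly of cycloadditions, though, and a whole class of any kind can lie outside its margin. Counting this class alone, 63 steps give a median correction of +5.4 kcal/mol, four in five between +5.0 kcal/mol and +6.5 kcal/mol; this step's own correction lies inside that range. The class's rule gives a further step's reaction energy with zero-point energy as its electronic reaction energy plus 5.4 kcal/mol, give or take 1.1 kcal/mol, as far as that range reaches from the median; a margin here is on the correction alone, not on the reaction energy's own accuracy. Worked on this step, the rule by the count of molecules gives -90.0 kcal/mol; computed: -89.1 kcal/mol; 0.9 kcal/mol apart, inside the count's margin of 1.1 kcal/mol. The class's rule on this step: -94.5 kcal/mol plus 5.4 kcal/mol gives -89.1 kcal/mol, which is the computed value to the tenth; of the two the class's rule lands nearer.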